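Two bonds form in `[N-:8]=[N+:1]=[O:3].COC[CH:4]=[CH2:2]>>COC[C@H:4]1[N:8]=[N:1][O:3][CH2:2]1`, O3-C2 and N8-C4, and none breaks. As drawn, from left to right, this step is a 1,3-dipolar cycloaddition of nitrous oxide to an alkene. On the left, nitrous oxide is an unbranched chain of three atoms, N8, N1 and O3, drawn with two double bonds, a formal negative charge on the terminal N8 and a formal positive charge on the central N1. O3, the other terminal atom, carries no formal charge. Its partner is an alkene: C2 is a methylene end, doubly bonded to C4, and C4 bears one hydrogen and a methoxymethyl group. On the right stands one molecule without formal charges, with a five-membered ring of C4, N8, N1, O3 and C2 and a double bond between the two nitrogens. O3-N1 drops to a single bond, and C2-C4 drops to a single bond. C4 is a stereocentre in this ring, drawn with one configuration. The comparison is of electronic energies in the gas phase; the geometries come from B3LYP-D3(BJ)/def2-SVP and stay the same at both levels; each reaction energy is taken between the separate, relaxed molecules of the two sides. The reaction energy of this step is -8.9 kcal/mol at B3LYP-D3(BJ)/def2-SVP, -12.9 kcal/mol at ωB97M-V/def2-TZVP: the reaction energy shifts by -4.0 kcal/mol. In this class, with 152 steps counted, the median shift is -5.0 kcal/mol, with eight of ten between -6.2 kcal/mol and -3.9 kcal/mol; this step, one of those counted, lies inside that span. With a further step of this class in hand, take 5.0 kcal/mol off its reaction energy at B3LYP-D3(BJ)/def2-SVP to estimate the one at ωB97M-V/def2-TZVP, give or take 1.2 kcal/mol (how far the span above reaches from its median); the margin is on the shift between the two levels alone, not on how accurate either level is. For this step the rule yields -8.9 kcal/mol less 5.0 kcal/mol, that is -13.9 kcal/mol; the calculation at ωB97M-V/def2-TZVP has -12.9 kcal/mol; the difference, 1.0 kcal/mol, is inside the margin.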